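Let us put the step on the board: `C[Si](C)(C)[C:2]1=[CH:5][C@H:3](C)[C:4](=O)[O:6][CH2:7]1>>C[Si](C)(C)[C:2](/[CH:5]=[CH:3]/C)=[CH2:7].O=[C:4]=[O:6]`.

The forecaster reasoned that the two breaking bonds would be unequally advanced at the saddle point. Before we follow that thought, we read the drawing together. The ring has six atoms, in the order C2, C5, C3, C4, O6 and C7, and a double bond joins C2 to C5. A trimethylsilyl group stands on C2, a methyl group stands on C3, and C4 is the carbonyl carbon of the ring ester. C7 is a methylene carbon between C2 and O6. On the right of the arrow we see a diene and carbon dioxide. C3-C4 and C7-O6 break. C3-C5, C2-C7 and O6-C4 each rise to a double bond, and C5-C2 drops to a single bond. The step drawn here, read from left to right, is a retro-hetero-Diels-Alder loss of carbon dioxide from a 3,6-dihydro-2-pyranone to a diene.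

We return to that opening thought. The forecaster expected C3 to take on allylic character as C3-C4 stretched. The forecaster thought the methyl group on C3 would help that process. It concluded that C3-C4 should be the more broken bond. The forecaster reasoned that C7-O6 would lag, even with help from the oxygen lone pairs and the silyl group. The forecaster expected C3-C4 to stand clearly longer than C7-O6 at the saddle point.

Then the position on the path. The forecaster reasoned that the departing fragments would already be well separated at the saddle point. It concluded that the geometry would be product-like and late.

Last comes the height of the climb. The forecaster argued that the cost of disturbing the carbonyl group would be repaid only once carbon dioxide had formed. It judged the silyl group mildly helpful and the methyl group on C3 weakly stabilizing. The forecaster concluded that the barrier would lie somewhat below that of a bare lactone.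

Now we turn to the calculation and take the bonds one at a time. We begin with the carbon-carbon bond that leaves the ring. The computed path carries C3-C4 at 1.53 Å at the reactant end of the path and then C3-C4 at 1.83 Å at the transition state. The forecast of 2.30 Å for C3-C4 is 0.47 Å longer than the calculated value.

Now the carbon-oxygen bond on the other side of the ring. Here the optimised structures have C7-O6 at 1.43 Å at the reactant end of the path and then C7-O6 at 2.14 Å at the transition state. The forecast of 2.05 Å for C7-O6 is 0.09 Å shorter than the calculated value and counts as a hit.

Distances give us the geometry, and we want a measure of bonding beside them. Here we need one convention: by bond order is meant the Wiberg bond order in the IAO basis, by charge the IAO charge, at B3LYP-D3(BJ)/def2-SVP. The two breaking bonds carry a C3-C4 bond order of 0.56 at the transition state and a C7-O6 bond order of 0.29. The chain of the coming diene carries a C3-C5 bond order of 1.31, a C2-C7 bond order of 1.48 and a C5-C2 bond order of 1.40. In the coming carbon dioxide we find an O6-C4 bond order of 1.53.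

We now set the breaking bonds against their end points. C3-C4 has covered 41% of the way to its product bond order. C7-O6 has covered 69% of the way to its product bond order. The forecast that C3-C4 would be the more broken and the longer of the two bonds does not hold. On average the two breaking bonds stand at 55% of their change in bond order. The blind forecast that the transition state would be late does not hold: the transition state is central. On the sequence, along the path C7-O6 changes before C3-C4. Along the path the bonds change in one stage.

The charges come next, each atom beside itself in the reactant. On the oxygen of the breaking carbon-oxygen bond we write a charge of -0.33 e on O6 at the reactant end of the path beside a charge of -0.42 e on O6 at the transition state. The other end of that bond has a charge of -0.04 e on C7 at the reactant end of the path beside a charge of -0.08 e on C7 at the transition state. On the carbon-carbon bond the board takes a charge of -0.16 e on C3 at the reactant end of the path beside a charge of -0.16 e on C3 at the transition state. The carbonyl carbon has a charge of 0.51 e on C4 at the reactant end of the path beside a charge of 0.53 e on C4 at the transition state.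

That leaves the energy of the step. What follows is electronic energy at M06-2X/def2-TZVP on geometries from B3LYP-D3(BJ)/def2-SVP in the gas phase wherever nothing else is named, with each barrier counted from the reactant at its lowest located minimum. For the two sides of the arrow we write down a 2.4 kcal/mol reaction energy in electronic energy between the separate, relaxed molecules of the two sides at M06-2X/def2-TZVP//B3LYP-D3(BJ)/def2-SVP in the gas phase.

And how high is the climb? With the saddle point and the minima on both sides kept as optimised at B3LYP-D3(BJ)/def2-SVP, the barrier in electronic energy above the reactant at its lowest located minimum in the gas phase comes to 39.0 kcal/mol at B3LYP-D3(BJ)/def2-SVP, 38.0 kcal/mol at B3LYP-D3(BJ)/6-31G(d), 44.9 kcal/mol at ωB97M-V/def2-TZVP, 44.0 kcal/mol at ωB97X-D/def2-TZVP and 46.0 kcal/mol at M06-2X/def2-TZVP. The blind forecast of 37.0 kcal/mol for the barrier in electronic energy above the reactant at its lowest located minimum at M06-2X/def2-TZVP//B3LYP-D3(BJ)/def2-SVP in the gas phase lies 9.0 kcal/mol under the calculated value.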